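`CC[C:4](=O)[O:2]/[C:6](C)=[N:1]/Cc1ccccc1`

The propanoyl group sits on O2 through its carbonyl carbon C4, O2 is joined to C6, C6 carries a methyl group and a double bond to N1, and N1 carries a benzyl group, as the drawn step shows: `CC[C:4](=O)[O:2]/[C:6](C)=[N:1]/Cc1ccccc1>>CC[C:4](=O)[N:1](Cc1ccccc1)[C:6](C)=[O:2]`. Read from the two sides of the arrow, the new bond N1-C4 forms and O2-C4 breaks, while C6-O2 rises to a double bond and C6-N1 drops to a single bond. The propanoyl group thus leaves oxygen and ends on nitrogen, and the benzyl group stays on N1 while the methyl group stays on C6. The step drawn here, read from left to right, is a Mumm rearrangement.

The forecaster pictured one event in which C4 would be partly bonded to both O2 and N1. It reasoned that N1 would be a decent nucleophile held near C4. It argued that orbital alignment at the carbonyl would be poor. That poor alignment should raise the barrier, while the tethered nucleophile should ease it. The forecaster reasoned that the product would gain from nitrogen delocalising into two carbonyls. It argued that this sharing should outweigh the sharing in the imidate. It reasoned that a carbon-nitrogen double bond would be traded for a stronger carbon-oxygen double bond, and it concluded that the step should run clearly downhill.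

How high does the saddle point lie? Unless the sentence names something else, read every energy as electronic energy at ωB97M-V/def2-TZVP on geometries from B3LYP-D3(BJ)/def2-SVP in the gas phase and every barrier as measured from the reactant at its lowest located minimum. The calculation finds an 18.9 kcal/mol barrier in electronic energy above the reactant at its lowest located minimum at ωB97M-V/def2-TZVP//B3LYP-D3(BJ)/def2-SVP in the gas phase. The blind forecast of 27.0 kcal/mol for the barrier in electronic energy above the reactant at its lowest located minimum at ωB97M-V/def2-TZVP//B3LYP-D3(BJ)/def2-SVP in the gas phase proved 8.1 kcal/mol too high.

From where is this climb counted? The minimum at the reactant end of the path is a starting point of its own, and from it the count yields an 18.9 kcal/mol barrier in electronic energy above the minimum at the reactant end of the path at ωB97M-V/def2-TZVP//B3LYP-D3(BJ)/def2-SVP in the gas phase.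

The structures can then be scored anew. Level after level on the same structures (the saddle point and the minima on both sides, from B3LYP-D3(BJ)/def2-SVP), the barrier in electronic energy above the reactant at its lowest located minimum in the gas phase reads 17.3 kcal/mol at B3LYP-D3(BJ)/def2-SVP, 17.3 kcal/mol at B3LYP-D3(BJ)/6-31G(d), 20.9 kcal/mol at M06-2X/6-311+G(d,p) and 18.9 kcal/mol at ωB97M-V/def2-TZVP. For the first of these comparisons, in electronic energy in the gas phase, the change from B3LYP-D3(BJ)/def2-SVP to B3LYP-D3(BJ)/6-31G(d)//B3LYP-D3(BJ)/def2-SVP moves the barrier, counted from the reactant at its lowest located minimum, by 0.0 kcal/mol: the two values count as about the same. For the second, in electronic energy in the gas phase, the change from B3LYP-D3(BJ)/def2-SVP to M06-2X/6-311+G(d,p)//B3LYP-D3(BJ)/def2-SVP raises the barrier, counted from the reactant at its lowest located minimum, by 3.6 kcal/mol.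

Three continuum treatments come last. Going from the gas phase to a conductor-like polarizable continuum model of toluene at B3LYP-D3(BJ)/def2-SVP, in electronic energy, moves the barrier, counted from the reactant at its lowest located minimum, by 0.1 kcal/mol: the two values count as about the same. Next, going from the gas phase to a conductor-like polarizable continuum model of acetonitrile at B3LYP-D3(BJ)/def2-SVP, in electronic energy, moves the barrier, counted from the reactant at its lowest located minimum, by 0.3 kcal/mol: the two values count as about the same. Finally, going from the gas phase to the SMD (solvation model based on density) continuum model of acetonitrile at B3LYP-D3(BJ)/def2-SVP, in electronic energy, moves the barrier, counted from the reactant at its lowest located minimum, by 0.5 kcal/mol: the two values count as about the same.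

Where the step leads is the remaining question. The step has a reaction energy of -16.0 kcal/mol in electronic energy between the reactant and the product, each at its lowest located minimum at ωB97M-V/def2-TZVP//B3LYP-D3(BJ)/def2-SVP in the gas phase. The path shows a reaction energy of -16.0 kcal/mol in electronic energy between the minima at the two ends of the path at ωB97M-V/def2-TZVP//B3LYP-D3(BJ)/def2-SVP in the gas phase. The calculation also holds a reaction energy of -19.0 kcal/mol in electronic energy between the minima at the two ends of the path at B3LYP-D3(BJ)/def2-SVP in the gas phase. The blind forecast of -17.0 kcal/mol for the reaction energy in electronic energy between the reactant and the product, each at its lowest located minimum at ωB97M-V/def2-TZVP//B3LYP-D3(BJ)/def2-SVP in the gas phase proved 1.0 kcal/mol too low, which counts as a hit.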